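My first thought on seeing the structures is the forecaster's first thought. The forecaster pictured a ring of four reacting atoms and nothing wider.

Let me set the pieces down. I start from `O=[N:9][CH2:2][CH2:1][OH:4]`. I must end at `[CH2:2]=[CH2:1]` and `O=[N:9][OH:4]`. C1 carries the hydroxyl oxygen O4. C2 carries the nitroso nitrogen N9. C1-O4 breaks. C2-N9 breaks. O4-N9 forms. C1-C2 rises to a double bond. The hydroxyl hydrogen stays on O4 throughout. The nitroso oxygen stays on N9 throughout. The reacting atoms are C1, C2, N9 and O4. That much I can read off the drawing.

Now the forecast, step by step. The forecaster reasoned that a ring this tight would offer none of the relief that a wider cyclic path has. It reasoned that the two ends rich in lone pairs would be pushed into a cramped arrangement. The forecaster mistakenly thought the nitroso group would make N9 a poorer partner for the departing oxygen, so that no help for the barrier should come from there; in fact a nitroso nitrogen is electrophilic and can accept an oxygen lone pair. The forecaster judged that the leaving ability of the hydroxyl oxygen and a somewhat weakened bond at N9 would not make up for the topology. A costly crossing was therefore expected. On the balance of bonds, the forecaster argued that the exchange should leave reactant and products not widely apart in energy. From this it inferred that the transition state should lie in the middle of the path. C2-N9 was expected to be clearly stretched there, and O4-N9 was expected to be still long.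

I commit to that and go on to the calculation. I take geometry before energy.

I begin with the new bond. The optimised saddle point has O4-N9 measuring 1.92 Å at the transition state. The forecast of 1.95 Å for O4-N9 was 0.03 Å too long, which counts as a hit.

Next the bond from carbon to nitrogen. It starts with C2-N9 measuring 1.48 Å at the reactant end of the path. At the top I find C2-N9 measuring 2.15 Å at the transition state. For this distance, the forecast of 2.05 Å for C2-N9 was 0.10 Å too short, which counts as a hit.

The third bond completes the ring. The computed path takes it from C1-O4 measuring 1.40 Å at the reactant end of the path to C1-O4 measuring 2.03 Å at the transition state.

How far along is all this? A convention comes in here: charges are IAO charges and bond orders are Wiberg bond orders in the IAO basis, at B3LYP-D3(BJ)/def2-SVP. In these terms, O4-N9 has covered 47% of the way to its product bond order at the transition state. Then C2-N9 has covered 64% of the way to its product bond order, and C1-O4 has covered 67% of the way to its product bond order. The carbon backbone shows a C1-C2 bond order of 1.46. Over the ring, the three forming and breaking bonds have made 59% of their change in bond order on average. Where the saddle point sits: the blind forecast that the transition state would be central holds: the transition state is central.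

Now the energy. I fix the terms once: what follows is electronic energy at ωB97M-V/def2-TZVP on geometries from B3LYP-D3(BJ)/def2-SVP in the gas phase wherever nothing else is named, with each barrier counted from the minimum at the reactant end of the path. The two ends of the path are separated by a reaction energy in electronic energy between the minima at the two ends of the path at ωB97M-V/def2-TZVP//B3LYP-D3(BJ)/def2-SVP in the gas phase that comes to 17.3 kcal/mol. At this level, reactant and products lie further apart in energy than the forecaster expected. How high is the top? The geometry's own level gives a barrier of 57.7 kcal/mol in electronic energy above the minimum at the reactant end of the path at B3LYP-D3(BJ)/def2-SVP in the gas phase. A second functional returns a barrier of 71.9 kcal/mol in electronic energy above the minimum at the reactant end of the path at M06-2X/def2-TZVP//B3LYP-D3(BJ)/def2-SVP in the gas phase. The reference calculation yields a barrier of 67.4 kcal/mol in electronic energy above the minimum at the reactant end of the path at ωB97M-V/def2-TZVP//B3LYP-D3(BJ)/def2-SVP in the gas phase. Against that number, the blind forecast of 58.0 kcal/mol for the barrier in electronic energy above the minimum at the reactant end of the path at ωB97M-V/def2-TZVP//B3LYP-D3(BJ)/def2-SVP in the gas phase was 9.4 kcal/mol too low.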